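The bonds to be made and broken in this step are named by the atom labels of the reaction as drawn: `C[CH:5]=[C:2]=O.C[Si](C)(C)CC[CH:7]=[O:8]>>C[Si](C)(C)CC[C@@H:7]1[C@H:5](C)[C:2](=O)[O:8]1`. As drawn, from left to right, this step is a [2+2] cycloaddition of a ketene with a carbonyl compound to a beta-lactone. Two bonds form, C5-C7 and C2-O8, one between two carbons and one between a carbon and an oxygen. C5-C2 drops to a single bond, and C7-O8 drops to a single bond. On the left stands the ketene `C[CH:5]=[C:2]=O`. Its C2 carries one double bond to C5 and a second double bond to an unlabelled oxygen, and C5 bears one methyl group and one hydrogen. The partner is the aldehyde `C[Si](C)(C)CC[CH:7]=[O:8]`. There C7 bears one hydrogen and a chain of two methylene groups that ends at a trimethylsilyl group, and O8 is bonded to C7 alone. On the right stands the beta-lactone `C[C@@H:5]1[C:2](=O)[O:8][C@@H:7]1CC[Si](C)(C)C`, with a four-membered ring of three carbons and one oxygen. In this product C2 is the carbonyl carbon of the ring ester, and O8 is the ring oxygen between C2 and C7. C5 and C7 are stereocentres in the product as drawn, each with a defined configuration, and neither is a stereocentre on the left. A reaction energy is the difference between the separate, relaxed molecules of the two sides; one set of geometries, optimised at B3LYP-D3(BJ)/def2-SVP, serves both levels; electronic energies in the gas phase are used throughout. For this step the calculation gives a reaction energy of -32.8 kcal/mol at M06-2X/def2-TZVP and of -34.7 kcal/mol at ωB97M-V/def2-TZVP: a shift of -1.9 kcal/mol. Within the class, over 383 counted steps, shifts run from -2.2 kcal/mol to -1.2 kcal/mol in eight cases of ten, with a median of -1.7 kcal/mol; among those counted, this step lies inside that span. Given a further step of the class, take 1.7 kcal/mol off the value at M06-2X/def2-TZVP, and the result estimates that step's reaction energy at ωB97M-V/def2-TZVP, usually to within 0.5 kcal/mol (how far that span reaches from its median); what the margin covers is the shift's spread among the counted steps, not the error of either level. Applied to this step, the rule turns -32.8 kcal/mol into -34.5 kcal/mol (less 1.7 kcal/mol); the value computed at ωB97M-V/def2-TZVP is -34.7 kcal/mol, 0.2 kcal/mol away, inside the margin.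

How often such an estimate holds was counted on some computed cases of the class; for further cases it may hold less often.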